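Two bonds have to be made in `[N-:6]=[N+:2]=[O:5].CC(C)C[C:3]1=[CH:7]CCC1>>CC(C)C[C@@:3]12CCC[C@@H:7]1[O:5][N:2]=[N:6]2`: O5-C7 and N6-C3. O5-N2 drops to a single bond. C7-C3 drops to a single bond. Now I read the ends off the drawing. O5 and N6 are the terminal atoms of the three-atom chain, with N2 between them. C3 and C7 are the two alkene carbons of the five-membered ring. C3 carries the branched alkyl chain, and C7 carries a hydrogen. So the ring drawn in the product runs C3, C7, O5, N2, N6. It has five atoms, and it shares C7-C3 with the carbon ring.

As drawn, from left to right, this step is a 1,3-dipolar cycloaddition of nitrous oxide to an alkene.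

I commit to one saddle point, where the reacting atoms form a ring of five atoms. It was optimised at B3LYP-D3(BJ)/def2-SVP, along with the minima on both sides. Every other level is a single point on those structures. That leaves me with plain questions. How high is the barrier at the geometry's own level? What does each other level give for this one saddle point? How far does each stand from the geometry's own level?

Energies are given in electronic energy at B3LYP-D3(BJ)/def2-SVP in the gas phase and a barrier is counted from the separated molecules, unless something else is named.

I begin at home, with a 21.4 kcal/mol barrier at B3LYP-D3(BJ)/def2-SVP in the gas phase, in electronic energy, above the separated molecules. Now I go through the other levels one at a time. The calculation opens with a 26.4 kcal/mol barrier at B3LYP/6-31G(d)//B3LYP-D3(BJ)/def2-SVP in the gas phase, in electronic energy, above the separated molecules. I move on and find a 28.3 kcal/mol barrier at B3LYP/def2-SVP//B3LYP-D3(BJ)/def2-SVP in the gas phase, in electronic energy, above the separated molecules. The next level brings a 24.9 kcal/mol barrier at B3LYP-D3(BJ)/def2-TZVP//B3LYP-D3(BJ)/def2-SVP in the gas phase, in electronic energy, above the separated molecules. The last one leaves me with a 26.0 kcal/mol barrier at ωB97X-D/def2-SVP//B3LYP-D3(BJ)/def2-SVP in the gas phase, in electronic energy, above the separated molecules.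

Now the other end of the step, the ring product against the two starting molecules. At home I have a -11.0 kcal/mol reaction energy at B3LYP-D3(BJ)/def2-SVP in the gas phase, in electronic energy, between the separate, relaxed molecules of the two sides. I keep the order of the barriers, and the list opens with a -8.9 kcal/mol reaction energy at B3LYP/6-31G(d)//B3LYP-D3(BJ)/def2-SVP in the gas phase, in electronic energy, between the separate, relaxed molecules of the two sides. Then comes a -4.8 kcal/mol reaction energy at B3LYP/def2-SVP//B3LYP-D3(BJ)/def2-SVP in the gas phase, in electronic energy, between the separate, relaxed molecules of the two sides. The next entry is a -6.6 kcal/mol reaction energy at B3LYP-D3(BJ)/def2-TZVP//B3LYP-D3(BJ)/def2-SVP in the gas phase, in electronic energy, between the separate, relaxed molecules of the two sides. I close this part with a -15.0 kcal/mol reaction energy at ωB97X-D/def2-SVP//B3LYP-D3(BJ)/def2-SVP in the gas phase, in electronic energy, between the separate, relaxed molecules of the two sides.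

One question is left, the distance of each level from home, and I take the barriers in the same order. To begin, in electronic energy in the gas phase, the change from B3LYP-D3(BJ)/def2-SVP to B3LYP/6-31G(d)//B3LYP-D3(BJ)/def2-SVP raises the barrier, counted from the separated molecules, by 5.0 kcal/mol. Then, in electronic energy in the gas phase, the change from B3LYP-D3(BJ)/def2-SVP to B3LYP/def2-SVP//B3LYP-D3(BJ)/def2-SVP raises the barrier, counted from the separated molecules, by 6.9 kcal/mol. Next, in electronic energy in the gas phase, the change from B3LYP-D3(BJ)/def2-SVP to B3LYP-D3(BJ)/def2-TZVP//B3LYP-D3(BJ)/def2-SVP raises the barrier, counted from the separated molecules, by 3.5 kcal/mol. Finally, in electronic energy in the gas phase, the change from B3LYP-D3(BJ)/def2-SVP to ωB97X-D/def2-SVP//B3LYP-D3(BJ)/def2-SVP raises the barrier, counted from the separated molecules, by 4.6 kcal/mol. Outside that comparison, ωB97M-V/def2-TZVP, which benchmarks usually find more accurate, gives this step a barrier of 26.7 kcal/mol and a reaction energy of -15.7 kcal/mol on the same geometries.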